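Question: how high is the barrier of this step, and how does that height depend on the starting point of the count, the level of theory and the medium?

In `O=Cc1ccc([C:3]#[N+:4][S-:8])cc1.N#C[C:9]#[C:2]C#N>>N#C[c:9]1[c:3](-c2ccc(C=O)cc2)[n:4][s:8][c:2]1C#N`, C3 carries a benzene ring whose para position bears a formyl group. N4 links C3 to S8, with a formal positive charge on N4 and a formal negative charge on S8. C9 and C2 are the two alkyne carbons, and each carries a cyano group. Two bonds form, C3-C9 and S8-C2. The product holds a five-membered ring of one sulfur, one nitrogen and three carbons.

The step drawn here, read from left to right, is a 1,3-dipolar cycloaddition of a nitrile sulfide to an alkyne.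

From the structures, the forecaster reasoned that the two cyano groups would pull down the empty orbital of the triple bond and make it a willing acceptor. It thought the dipole high-lying, with negative charge on its sulfur end. The forecaster judged that the formyl-bearing ring would matter less than the cyano groups. It expected a small frontier gap to pull the barrier down. For the reaction energy, the forecaster expected a release of energy. It reasoned that two new sigma bonds would replace two pi bonds and that the new ring would add stabilisation. It argued that the fragile sulfur-nitrogen linkage of the dipole would add to the release.

For the numbers that now come, barriers are counted from the separated molecules; unless something else is named they are given in electronic energy, in the gas phase, at ωB97M-V/def2-TZVP//B3LYP-D3(BJ)/def2-SVP. The calculation gives a 3.9 kcal/mol barrier in electronic energy above the separated molecules at ωB97M-V/def2-TZVP//B3LYP-D3(BJ)/def2-SVP in the gas phase. The blind forecast of 9.0 kcal/mol for the barrier in electronic energy above the separated molecules at ωB97M-V/def2-TZVP//B3LYP-D3(BJ)/def2-SVP in the gas phase came out 5.1 kcal/mol too high.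

The count can also start from the minimum at the reactant end of the path. That start yields a 9.1 kcal/mol barrier in electronic energy above the complex of the two partners at ωB97M-V/def2-TZVP//B3LYP-D3(BJ)/def2-SVP in the gas phase. Counted from the complex of the two partners the barrier in electronic energy at B3LYP-D3(BJ)/def2-SVP in the gas phase is 7.2 kcal/mol higher than counted from the separated molecules. One caution: in a basis of this size each partner borrows the other's basis functions once the two are close, which lowers the complex and the transition state by a few kcal/mol against the separated molecules (basis-set superposition).

The next thing to vary is the method, on unchanged geometries. With the saddle point and the minima on both sides kept as optimised at B3LYP-D3(BJ)/def2-SVP, the barrier in electronic energy above the separated molecules in the gas phase comes to 2.6 kcal/mol at B3LYP-D3(BJ)/def2-SVP, 3.7 kcal/mol at B3LYP-D3(BJ)/def2-TZVP, 6.0 kcal/mol at M06-2X/6-31G(d), 5.4 kcal/mol at ωB97X-D/def2-SVP and 3.9 kcal/mol at ωB97M-V/def2-TZVP. Read as a shift, in electronic energy in the gas phase, the change from B3LYP-D3(BJ)/def2-SVP to M06-2X/6-31G(d)//B3LYP-D3(BJ)/def2-SVP raises the barrier, counted from the separated molecules, by 3.4 kcal/mol. Likewise, in electronic energy in the gas phase, the change from B3LYP-D3(BJ)/def2-SVP to ωB97X-D/def2-SVP//B3LYP-D3(BJ)/def2-SVP raises the barrier, counted from the separated molecules, by 2.8 kcal/mol.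

The medium comes last. For toluene, going from the gas phase to a conductor-like polarizable continuum model of toluene at B3LYP-D3(BJ)/def2-SVP, in electronic energy, moves the barrier, counted from the separated molecules, by 0.2 kcal/mol, which counts as about the same, and going from the gas phase to the SMD (solvation model based on density) continuum model of toluene at B3LYP-D3(BJ)/def2-SVP, in electronic energy, raises the barrier, counted from the separated molecules, by 1.9 kcal/mol. For acetonitrile, going from the gas phase to a conductor-like polarizable continuum model of acetonitrile at B3LYP-D3(BJ)/def2-SVP, in electronic energy, moves the barrier, counted from the separated molecules, by 0.6 kcal/mol, which counts as about the same, and going from the gas phase to the SMD (solvation model based on density) continuum model of acetonitrile at B3LYP-D3(BJ)/def2-SVP, in electronic energy, raises the barrier, counted from the separated molecules, by 1.4 kcal/mol.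

There remains the place where the step leads. The calculation finds a reaction energy of -88.6 kcal/mol in electronic energy between the separate, relaxed molecules of the two sides at ωB97M-V/def2-TZVP//B3LYP-D3(BJ)/def2-SVP in the gas phase. The blind forecast of -78.0 kcal/mol for the reaction energy in electronic energy between the separate, relaxed molecules of the two sides at ωB97M-V/def2-TZVP//B3LYP-D3(BJ)/def2-SVP in the gas phase came out 10.6 kcal/mol too high. The path itself shows a reaction energy of -83.4 kcal/mol in electronic energy between the minima at the two ends of the path at ωB97M-V/def2-TZVP//B3LYP-D3(BJ)/def2-SVP in the gas phase. The level of the geometries shows a reaction energy of -69.1 kcal/mol in electronic energy between the minima at the two ends of the path at B3LYP-D3(BJ)/def2-SVP in the gas phase.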